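`CC(=O)O[C@:4]1(C)[CH2:2][CH:6]=[N:5]1>>CC(=O)O/[C:4](C)=[N:5]/[CH:6]=[CH2:2]`

`C[C@@:4]1(c2ccccc2)[CH2:2][CH:6]=[N:5]1>>C/[C:4](c1ccccc1)=[N:5]\[CH:6]=[CH2:2]`

The pair shown is made of two reactions of a single class: from left to right as drawn, a four-electron ring opening of a 1-azetine each time.

Both reactions share one core: a four-membered ring of C2, C4, N5 and C6, with a double bond between C6 and N5 and a methyl group on C4. C2 is a methylene carbon, and C6 carries one hydrogen. The left-hand side of the acetoxy member is this ring with an acetoxy group on C4, and the left-hand side of the phenyl member is this ring with a phenyl group on C4. The right-hand side of each is an open chain: a vinyl group, made of C2 and C6, joined through N5 to C4. The bond C2-C4 breaks. C2-C6 rises to a double bond, N5-C4 rises to a double bond, and C6-N5 drops to a single bond. The one group changed from one member to the other is the acetoxy group, bound to C4 through its oxygen, which gives way to the phenyl group, bound to C4 through a ring carbon. On the left-hand side this group stands on C4, an end of the bond C2-C4; on the right-hand side it stands on C4, an end of the double bond N5-C4.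

The four numbers rest on the structures optimised at B3LYP-D3(BJ)/def2-SVP, on which the harmonic frequencies are computed at the same level; right-hand side less left-hand side, taken between the reactant and the product, each at its lowest located minimum: that is either member's reaction energy; neither the level nor the medium changes: each number is a reaction energy at B3LYP-D3(BJ)/def2-SVP in the gas phase; lower means more negative or less positive, and a lower member is named only where the two differ by more than 1.0 kcal/mol; free energy is meant at 298.15 K, with each molecule as an ideal gas at 1 atm.

In electronic energy the reaction energy of the acetoxy member is -10.4 kcal/mol and that of the phenyl member -12.4 kcal/mol; the phenyl member's reaction energy is the lower of the two, by 2.0 kcal/mol.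

The reaction energies in free energy are -13.3 kcal/mol (the acetoxy member) and -14.2 kcal/mol (the phenyl member); the two differ by 0.9 kcal/mol: too close to call.

Run the phenyl member's reaction forwards and the acetoxy member's backwards, on paper: the energy of that exchange is the phenyl member's reaction energy less the acetoxy member's.

The step from electronic energy to free energy changes the reaction energy of the acetoxy member by -2.9 kcal/mol and that of the phenyl member by -1.8 kcal/mol; the difference was -2.0 kcal/mol and becomes -0.9 kcal/mol: a change of 1.1 kcal/mol.

From 264 reactions of this class 313 pairs were formed and counted: signs aside, the median is 1.5 kcal/mol for a reaction energy's shift and 0.4 kcal/mol for a difference's change, and 1.0 kcal/mol bounds the change in eight pairs out of ten; a lower member is named in electronic energy in 232 pairs; in free energy that member stays lower in 198, gives way in none, and the call is too close in 34; this pair was itself counted.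

In the case of one more pair from this class, no correction is applied: the difference in electronic energy is taken over in free energy, and eight times out of ten that misses by 1.0 kcal/mol or less; the ranking is kept in 198 of 232 ranked pairs; one reaction energy alone shifts by 1.5 kcal/mol in the median, at least double the 0.4 kcal/mol of a difference; the 1.0 kcal/mol reflects how the differences scatter, not how accurate the harmonic treatment is.

The rule, applied to this pair, misses by 1.1 kcal/mol, outside the 1.0 kcal/mol allowed; in electronic energy the lower reaction energy belongs to the phenyl member; in free energy the call is too close.

How often such an estimate holds was counted on some computed cases of the class; for further cases it may hold less often.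

With the geometries unchanged, a better level, ωB97M-V/def2-TZVP, gives electronic reaction energies of -4.7 kcal/mol for the acetoxy member and -5.4 kcal/mol for the phenyl member. By those values the two reaction energies are too close to rank.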